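A: Start from the drawing, `C[C:9](C[N:6](C)[C:8](N)=O)=[O:1]>>C[C:9]1([O:1][C:8](N)=O)C[N:6]1C`. C9 is a ketone carbon bearing a methyl group and a methylene, and that methylene leads to N6. N6 carries a methyl group and the carbamoyl carbon C8, which holds an amino group and its own carbonyl oxygen.
B: What has to change?
A: N6-C9 forms and closes a three-membered ring. C8-O1 forms, N6-C8 breaks, and C9-O1 drops to a single bond. The carbamoyl group moves from nitrogen to oxygen, and the reacting atoms make a ring of four.
B: What would one expect from the structures alone?
A: The forecaster reasoned that the ketone oxygen should be a reluctant nucleophile toward an unreactive carbamoyl carbon, so the oxygen should still stand well out at the saddle point. N6 should turn its lone pair toward the ketone carbon and give up its donation into the carbamoyl carbonyl, so the amide bond should be stretched and further along than the oxygen attachment. With poor partners throughout and no assistance, the forecaster expected a high barrier.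
B: And the geometry, at B3LYP-D3(BJ)/def2-SVP in the gas phase?
A: The saddle point shows N6-C9 at 1.52 Å and C8-O1 at 1.83 Å and N6-C8 at 1.66 Å at the transition state. On the oxygen distance, the forecast of 1.95 Å for C8-O1 came out 0.12 Å too long, which counts as a hit. On the amide bond, the forecast of 1.80 Å for N6-C8 came out 0.14 Å too long, which counts as a hit.
B: How far has each bond come?
A: N6-C9 has come 78% of the way from its reactant to its product Wiberg bond order, whereas C8-O1 has come 41% of the way from its reactant to its product Wiberg bond order. Next to these, N6-C8 has come 43% of the way from its reactant to its product Wiberg bond order. On the ranking of the two carbamoyl bonds, the blind forecast that N6-C8 would be further along than C8-O1 at the transition state does not hold: at the transition state N6-C8 and C8-O1 are about equally far along.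
B: Does the path give a sequence?
A: Yes: along the path N6-C9 changes before N6-C8, and the path runs in one stage.
B: Which motion carries the system over the top?
A: C8-O1 makes up 71% of the motion in the imaginary mode.
B: Then the cost?
A: This level of theory gives a barrier of 65.5 kcal/mol in electronic energy above the minimum at the reactant end of the path at B3LYP/def2-SVP//B3LYP-D3(BJ)/def2-SVP in the gas phase, and the step ends with a reaction energy of 24.3 kcal/mol in electronic energy between the minima at the two ends of the path at B3LYP/def2-SVP//B3LYP-D3(BJ)/def2-SVP in the gas phase. On the height, the blind forecast of 50.0 kcal/mol for the barrier in electronic energy above the minimum at the reactant end of the path at B3LYP/def2-SVP//B3LYP-D3(BJ)/def2-SVP in the gas phase came out 15.5 kcal/mol too low.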